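`CC(=O)c1ccc(/[N:2]=[C:3](\C)[O:5][C:1](C)=O)cc1`

What number is meant by the barrier of the following step? In the reactant, C1 carries a methyl group and a carbonyl oxygen and is bonded to O5. O5 is bonded to C3, which carries a methyl group and a double bond to N2, and N2 carries an aryl ring with an acetyl group in the para position. The reaction as drawn is `CC(=O)c1ccc(/[N:2]=[C:3](\C)[O:5][C:1](C)=O)cc1>>CC(=O)c1ccc([N:2]([C:1](C)=O)[C:3](C)=[O:5])cc1`. N2-C1 forms and O5-C1 breaks, while C3-O5 rises to a double bond and C3-N2 drops to a single bond.

As drawn, from left to right, this step is a Mumm rearrangement.

The forecaster reasoned that the lone pair of N2 would reach C1 at a poor angle. The forecaster argued that the acetyl group would make N2 a weaker nucleophile. Both points should add to the barrier. The forecaster reasoned that the product would gain a strong carbon-oxygen double bond at C3 in place of a weaker single bond. A nitrogen lone pair shared over two carbonyl groups and the aryl ring should favour the product, so the step should run downhill. Lost conjugation between the carbon-nitrogen double bond and the ring might moderate that slightly.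

The level is ωB97M-V/def2-TZVP//B3LYP-D3(BJ)/def2-SVP in the gas phase and the energies are given in electronic energy, unless something else is named; a barrier is counted from the reactant at its lowest located minimum. The step has a barrier of 20.7 kcal/mol in electronic energy above the reactant at its lowest located minimum at ωB97M-V/def2-TZVP//B3LYP-D3(BJ)/def2-SVP in the gas phase. The blind forecast of 28.0 kcal/mol for the barrier in electronic energy above the reactant at its lowest located minimum at ωB97M-V/def2-TZVP//B3LYP-D3(BJ)/def2-SVP in the gas phase came out 7.3 kcal/mol too high.

The kinds of energy come next. The first entry is a barrier of 20.1 kcal/mol in electronic energy with zero-point energy above the reactant at its lowest located minimum at ωB97M-V/def2-TZVP//B3LYP-D3(BJ)/def2-SVP in the gas phase. Then comes a barrier of 19.7 kcal/mol in enthalpy above the reactant at its lowest located minimum at ωB97M-V/def2-TZVP//B3LYP-D3(BJ)/def2-SVP in the gas phase. The calculation continues with a barrier of 21.6 kcal/mol in free energy (harmonic, 1 atm) above the reactant at its lowest located minimum at ωB97M-V/def2-TZVP//B3LYP-D3(BJ)/def2-SVP in the gas phase. Checked with the smaller basis, going from electronic energy to free energy (harmonic, 1 atm) at B3LYP-D3(BJ)/def2-SVP in the gas phase moves the barrier, counted from the reactant at its lowest located minimum, by 0.9 kcal/mol, which counts as about the same.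

The treatment of low modes after Grimme gives each vibration an entropy between that of a harmonic oscillator and that of a free rotor, closer to the rotor the softer the vibration, and it keeps zero-point energy and enthalpy harmonic. This treatment yields a barrier of 20.8 kcal/mol in free energy (low modes after Grimme, 1 atm) above the reactant at its lowest located minimum at ωB97M-V/def2-TZVP//B3LYP-D3(BJ)/def2-SVP in the gas phase. A change of standard state brings a barrier of 21.6 kcal/mol in free energy (harmonic, 1 M) above the reactant at its lowest located minimum at ωB97M-V/def2-TZVP//B3LYP-D3(BJ)/def2-SVP in the gas phase and a barrier of 20.8 kcal/mol in free energy (low modes after Grimme, 1 M) above the reactant at its lowest located minimum at ωB97M-V/def2-TZVP//B3LYP-D3(BJ)/def2-SVP in the gas phase.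

The starting point of the count is a choice as well, and the end of the path itself gives a barrier of 18.5 kcal/mol in electronic energy above the minimum at the reactant end of the path at ωB97M-V/def2-TZVP//B3LYP-D3(BJ)/def2-SVP in the gas phase.

The step then leads to its product. The path ends with a reaction energy of -13.0 kcal/mol in electronic energy between the minima at the two ends of the path at ωB97M-V/def2-TZVP//B3LYP-D3(BJ)/def2-SVP in the gas phase. Its companion is a reaction energy of -14.2 kcal/mol in electronic energy between the minima at the two ends of the path at B3LYP-D3(BJ)/def2-SVP in the gas phase. The third figure is a reaction energy of -10.9 kcal/mol in electronic energy between the separate, relaxed molecules of the two sides at ωB97M-V/def2-TZVP//B3LYP-D3(BJ)/def2-SVP in the gas phase. On this quantity, the blind forecast of -14.0 kcal/mol for the reaction energy in electronic energy between the separate, relaxed molecules of the two sides at ωB97M-V/def2-TZVP//B3LYP-D3(BJ)/def2-SVP in the gas phase came out 3.1 kcal/mol too low.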